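What happens to the atoms when this nitrile sulfide meets this alkyne, and how high is the barrier?

Start with the reaction as drawn: `Brc1ccc([C:9]#[N+:2][S-:3])cc1.C[C:1]#[C:7]Br>>C[c:1]1[s:3][n:2][c:9](-c2ccc(Br)cc2)[c:7]1Br`. As drawn, from left to right, this step is a 1,3-dipolar cycloaddition of a nitrile sulfide to an alkyne.

Look first at what sits on the reacting atoms. In the nitrile sulfide, C9 carries a phenyl ring with a bromine atom para to C9. A triple bond joins C9 to N2, which bears a formal positive charge, and N2 is joined to S3, which bears a formal negative charge. Neither N2 nor S3 carries any other group. The chain of C9, N2 and S3 is the three-atom partner, with C9 and S3 as its ends.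

In the alkyne, a triple bond joins C1 to C7. C1 carries a methyl group and C7 carries a bromine atom, so the two alkyne carbons are different.

Now pair the ends. Two bonds form in this step. C9-C7 is a new carbon-carbon bond, joining the carbon with the aryl group to the carbon with the bromine atom. S3-C1 is a new sulfur-carbon bond, joining the sulfur to the carbon with the methyl group. No bond is drawn as breaking.

C9-N2 is drawn as a triple bond in the nitrile sulfide and as a ring bond in the product. C7-C1 likewise goes from a drawn triple bond to a ring bond. The product has a new five-membered isothiazole ring, in which sulfur and nitrogen are neighbours, and it carries no formal charges.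

Barriers from the separated molecules, in electronic energy, in the gas phase, on geometries optimised at B3LYP-D3(BJ)/def2-SVP. This step's barrier is 9.0 kcal/mol at B3LYP-D3(BJ)/def2-SVP and 10.9 kcal/mol at B3LYP-D3(BJ)/def2-TZVP: it moves by +1.9 kcal/mol. The class's own record, 298 steps computed alike: a median move of +2.4 kcal/mol, eight of ten from +1.8 kcal/mol to +3.4 kcal/mol: this step lies inside that span. What to allow for on a next step of this class computed alike: 1.0 kcal/mol around the barrier at B3LYP-D3(BJ)/def2-SVP with the class's median added, as in eight of ten or more of these steps. Tried on this step: 11.4 kcal/mol expected, 10.9 kcal/mol found at B3LYP-D3(BJ)/def2-TZVP: off by 0.5 kcal/mol, inside the allowance.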